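`CC(C)/[CH:5]=[S+:4]/[O-:3].CCC[CH:9]=[CH2:8]>>CCC[C@H:9]1[O:3][S:4][C@H:5](C(C)C)[CH2:8]1`

`CC(C)/[CH:5]=[S+:4]/[O-:3].C1CC1[CH:9]=[CH2:8]>>CC(C)[C@H:5]1[S:4][O:3][C@H:9](C2CC2)[CH2:8]1`

Taken from left to right as drawn, the one reaction is a 1,3-dipolar cycloaddition of a sulfine (a thiocarbonyl oxide) to an alkene and so is the other.

The propyl member and the cyclopropyl member start from the same sulfine: an isopropyl group on C5, a positive charge on S4 and a negative charge on O3. Beside it, on the left-hand side of each reaction, stands an alkene whose double bond joins C8, a methylene end, to C9. The right-hand side of each reaction is one uncharged molecule, a saturated five-membered ring that runs through O3, S4, C5, C8 and C9. Two bonds form, the same two in both members: C5-C8 and O3-C9. The right-hand side has these bonds and the left-hand side does not. C5-S4 drops to a single bond, and C8-C9 drops to a single bond. The formal charges on S4 and O3 are gone as well. One group is changed from one member to the other: an open propyl chain in the propyl member, a cyclopropyl ring in the cyclopropyl member. That group sits directly on C9, an atom whose bonds change. On the left-hand side C9 is the alkene carbon that carries it, and on the right-hand side C9 is the ring carbon bonded to O3.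

The reaction energies compared come from the single level B3LYP-D3(BJ)/def2-SVP, for the gas phase; both reaction energies are defined alike: the difference between the separate, relaxed molecules of the two sides, with the left-hand side subtracted; two reaction energies within 1.0 kcal/mol of each other are too close to call; otherwise the more negative one is named as the lower; neither kind of energy has structures of its own: structures and harmonic frequencies are those of B3LYP-D3(BJ)/def2-SVP; a molecule's zero-point-corrected energy takes in, beside the electronic energy, the energy that its harmonic vibrations keep at absolute zero.

For the reaction energy in electronic energy the calculation returns -47.3 kcal/mol for the propyl member and -45.3 kcal/mol for the cyclopropyl member, so that the propyl member lies 2.0 kcal/mol lower.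

Taken in the zero-point-corrected energy, the reaction energy is -42.3 kcal/mol in the propyl member's case and -40.4 kcal/mol in the cyclopropyl member's: the propyl member is lower in reaction energy by 1.9 kcal/mol.

The difference, the cyclopropyl member's reaction energy less the propyl member's, is itself a reaction energy: that of a formal exchange, the cyclopropyl member's reaction run forwards and the propyl member's run backwards.

From electronic energy to the zero-point-corrected energy, +5.0 kcal/mol is the shift of the propyl member's reaction energy and +4.9 kcal/mol that of the cyclopropyl member's; with its sign, the difference is +2.0 kcal/mol before and +1.9 kcal/mol after the change, 0.1 kcal/mol apart.

Within the class (480 counted pairs from 376 reactions), the median sizes are 4.8 kcal/mol for the shift of a reaction energy and 0.2 kcal/mol for the change of a difference; in eight pairs out of ten the change stays at 0.4 kcal/mol or less; of 374 pairs with a lower member in electronic energy, that member is still the lower in the zero-point-corrected energy in 360, the other one in none, and the call is too close in 14; this pair is part of that count.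

In the case of one more pair from this class, no correction is applied: the difference in electronic energy is taken over in the zero-point-corrected energy, and eight times out of ten that misses by 0.4 kcal/mol or less; in 360 of the 374 ranked pairs the lower member stays the same; one reaction energy alone shifts by 4.8 kcal/mol in the median, at least double the 0.2 kcal/mol of a difference; agreement between the two settings is counted; the accuracy of the harmonic treatment is a separate matter.

The rule, applied to this pair, misses by 0.1 kcal/mol, within the 0.4 kcal/mol allowed; the propyl member stays the lower member, in electronic energy and in the zero-point-corrected energy.

How often such an estimate holds was counted on some computed cases of the class; for further cases it may hold less often.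

The def2-SVP basis is too small for the bonds of oxidised sulfur. On the same geometries the more reliable ωB97M-V/def2-TZVP gives electronic reaction energies of -38.0 kcal/mol for the propyl member and -36.9 kcal/mol for the cyclopropyl member.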